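Question: for the step `O=C[c:5]1[n:7][cH:4][cH:3][o:6]1>>O=C[C:5]([N:7]=[C:4]=[CH2:3])=[O:6]`, how high is the barrier, how long are C3-H4 and C3-O6 at the saddle point, and where between the two sides does the saddle point stand?

On seeing the structures, the forecaster thought of a ring opening coupled to a hydrogen shift. The forecaster reasoned that both events would have to share a single transition state, since the product requires both. The forecaster argued that the stabilisation of the five-membered ring would be destroyed, and it reasoned that a hydrogen bridging two neighbouring carbons with two stretched partial bonds should be demanding in itself. The forecaster judged the product to be a poor reward, so a very costly climb was expected. For the geometry, the forecaster assumed that a bridging hydrogen would sit fairly evenly between its two carbons, and the guess for C3-H4 was expected to reflect that. The forecaster pictured the ring carbon-oxygen bond as stretched but still within reach, since it reasoned that the opening should feed the electrons of the shift. The forecaster concluded that the transition state should look like the product.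

Now the structures themselves. The reactant `O=C[c:5]1[n:7][cH:4][cH:3][o:6]1` is a five-membered ring in which C3 is bonded to C4 and to O6, C4 bears H4 and is bonded to N7, and C5 sits between N7 and O6 and bears the formyl group. In the product `[CH2:3]=[C:4]=[N:7][C:5](=[O:6])C=O` the ring is open. C3-O6 breaks, C4-H4 breaks, and C3-H4 forms. C5-O6 rises to a double bond.

The geometry comes next. In the ring the calculation gives a C3-O6 distance of 1.35 Å in the reactant as the data set optimised it and a C4-H4 distance of 1.08 Å. The saddle point shows lengths of 1.61 Å for C3-H4 and 1.17 Å for C4-H4 and 2.75 Å for C3-O6 at the transition state. Between the two bonds to the hydrogen, C3-H4 at the transition state, 1.61 Å, is longer than C4-H4, 1.17 Å. The hydrogen thus sits less evenly between its two carbons than the forecaster assumed.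

For the electronic side of the same picture, by bond order is meant the Wiberg bond order in the IAO basis, by charge the IAO charge, at B3LYP-D3(BJ)/def2-SVP on the data set's geometries. The calculation gives a bond order of 0.15 for C3-O6 at the transition state and a bond order of 0.65 for C4-H4, with a bond order of 0.23 for C3-H4. On how far each has come: C3-O6 has made 89% of its change in bond order, C4-H4 has made 31% of its change in bond order, and C3-H4 has made 25% of its change in bond order. As an average, the three forming and breaking bonds have made 48% of their change in bond order on average. The new carbonyl shows a bond order of 1.75 for C5-O6. The oxygen is found as O6 with a charge of -0.21 e in the reactant as the data set optimised it and as O6 with a charge of -0.40 e at the transition state.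

Now the energies: what follows is electronic energy at ωB97X-D3/def2-TZVP in the gas phase wherever nothing else is named, with each barrier counted from the reactant as the data set optimised it. The energies at ωB97X-D3/def2-TZVP are those of the data set of Grambow, Pattanaik and Green; the set checked that the motion of the imaginary mode fits the bonds that change and reports no path followed down from the saddle point; bond orders, charges and any energy named at B3LYP-D3(BJ)/def2-SVP are ours, on the data set's geometries. For the forward direction the calculation gives a barrier of 91.4 kcal/mol in electronic energy at ωB97X-D3/def2-TZVP in the gas phase (above the reactant as the data set optimised it). Between reactant and product it gives a reaction energy of 29.9 kcal/mol in electronic energy at ωB97X-D3/def2-TZVP in the gas phase (between the two sides as the data set optimised them). For the back reaction it gives a reverse barrier of 61.5 kcal/mol in electronic energy at ωB97X-D3/def2-TZVP in the gas phase (above the product as the data set optimised it).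

The verdicts, item by item. On the height: the blind forecast of 75.0 kcal/mol for the barrier in electronic energy at ωB97X-D3/def2-TZVP in the gas phase (above the reactant as the data set optimised it) came out 16.4 kcal/mol too low. On the new bond to hydrogen: the blind forecast of 1.40 Å for C3-H4 at the transition state came out 0.21 Å too short. On the ring bond to oxygen: the forecast of 1.95 Å for C3-O6 came out 0.80 Å too short. On the position of the saddle point: the blind forecast that the transition state would be late does not hold: the saddle point is central.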